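One group changes, and I start there. The diene `N#C[C:6]([CH:4]=[CH2:5])=[CH2:9]` stays as it is. Its partner is `C/[CH:3]=[CH:8]/[N+](=O)[O-]` in the nitro member and `C/[CH:3]=[CH:8]/C#N` in the cyano member. The group that varies stands on C8. I check what C8 does in the reaction. C5-C8 forms, and C8 is one end of it. That puts the change directly on an atom that gains a bond. The second new bond, C9-C3, forms at the neighbouring carbon, which bears the methyl group in both members. I write out the rest. C8-C3 drops to a single bond. C5-C4 and C6-C9 drop to single bonds as well. C4-C6 rises to a double bond. The product is a cyclohexene, `C[C@H]1CC(C#N)=CC[C@@H]1[N+](=O)[O-]` or `C[C@@H]1CC(C#N)=CC[C@H]1C#N`. At the saddle point the reacting atoms form a ring of six, endo in both members.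

Now my questions. How high is each barrier? What charge does C8 carry at each transition state? Where on the path does each transition state lie? Where does each step end?

Energies need a convention, and I fix it once: what follows is electronic energy at ωB97M-V/def2-TZVP on geometries from B3LYP-D3(BJ)/def2-SVP in the gas phase wherever nothing else is named, with each barrier counted from the separated molecules. On to the barriers: from the nitro member to the cyano member the barrier in electronic energy above the separated molecules at ωB97M-V/def2-TZVP//B3LYP-D3(BJ)/def2-SVP in the gas phase goes up by 3.5 kcal/mol, from 18.5 kcal/mol to 22.0 kcal/mol.

I turn to the transition states. Another convention comes in here: charges are IAO charges and bond orders are Wiberg bond orders in the IAO basis, at B3LYP-D3(BJ)/def2-SVP. C8 bears the varied group. I ask about C8 at once, and the optimised structures say that the charge on C8 at the transition state of the nitro member, -0.11 e, is more positive than that at the transition state of the cyano member, -0.18 e. That is the atom at the end of C5-C8. What of the other three ends, and of the two new bonds themselves? Here the calculation finds that the two members are about the same in the mean share of their change in bond order that the two forming bonds have made, the charge on C5, the charge on C9, the charge on C3 and the synchronicity, all at the transition state. I take that as the finding and read nothing into it. The position on the path is next: the transition state is early in both members.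

Now the end of the step. Both products hold the same new ring, with the varied group still on C8. For the energy released, the reaction energy in electronic energy between the separate, relaxed molecules of the two sides at ωB97M-V/def2-TZVP//B3LYP-D3(BJ)/def2-SVP in the gas phase for the cyano member, -46.8 kcal/mol, is higher than that for the nitro member, -49.8 kcal/mol.

One check remains. I look at the two barriers a second time. In this second look, the barrier in electronic energy above the separated molecules at B3LYP-D3(BJ)/def2-SVP in the gas phase for the nitro member, 11.2 kcal/mol, is lower than that for the cyano member, 15.3 kcal/mol.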